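`O=[N+]([O-])c1ccc([S@:5]([CH2:3][CH:6]=[CH2:2])=[O:4])cc1`

Three substituents sit on the sulfur S5 of the reactant: the oxygen O4, joined by a double bond as drawn; a benzene ring with a nitro group in the para position; and an allyl chain, attached through its methylene carbon C3. Next to C3 stands the methine carbon C6, and C6 carries the terminal methylene carbon C2 through a double bond. The reactant is `O=[N+]([O-])c1ccc([S@:5]([CH2:3][CH:6]=[CH2:2])=[O:4])cc1`. The product, `O=[N+]([O-])c1ccc([S:5][O:4][CH2:2][CH:6]=[CH2:3])cc1`, keeps the ring and its nitro group on S5, while S5 now carries O4 through a single bond, O4 carries C2, and the double bond of the chain lies between C6 and C3.

As drawn, C2-O4 forms and C3-S5 breaks in the same step. In the drawing, too, C6-C3 rises to a double bond, C2-C6 drops to a single bond, and S5-O4 drops to a single bond. In the reactant, O4 and C2 stand apart, with S5, C3 and C6 lying between them along the chain of bonds. C2, C6, C3, S5 and O4 are the reacting atoms, and at the transition state they form a ring of five atoms. As drawn, from left to right, this step is a [2,3]-sigmatropic rearrangement of an allylic sulfoxide or selenoxide (the Mislow-Evans type).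

Two things are left open by the drawing: where on the way the transition state stands, and in what sequence the two bonds change. For the path, energies are given in electronic energy at B3LYP-D3(BJ)/def2-SVP in the gas phase, unless something else is named, and a barrier is counted from the minimum at the reactant end of the path, and the bond orders are of Wiberg's kind, in the IAO basis.

The distances to watch are those between C2 and O4 and between C3 and S5. 1% into the stretch of the path in which the bonds change, the electronic energy at B3LYP-D3(BJ)/def2-SVP in the gas phase stands at 2.8 kcal/mol above the minimum at the reactant end of the path; C2-O4 is 2.68 Å long (bond order 0.06), C3-S5 is 1.97 Å long (0.72).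

Where does the transition state lie? The transition state lies at 51% of the stretch of the path in which the bonds change. How high is the path at that point? The calculation arrives at a barrier in electronic energy above the minimum at the reactant end of the path at B3LYP-D3(BJ)/def2-SVP in the gas phase that comes to 10.5 kcal/mol. Beside it stands a barrier in electronic energy above the minimum at the reactant end of the path at ωB97M-V/def2-TZVP//B3LYP-D3(BJ)/def2-SVP in the gas phase that comes to 22.8 kcal/mol.

How far have the bond changes come at that point? Judged by how far the bond changes have come at the transition state, 45% on average (under 40% early, over 60% late), the transition state is central; the per cent of the stretch says where it lies on the way, which is another measure. Which of C2-O4 and C3-S5 has come further there? C3-S5 is further along than C2-O4 at the transition state. Do the two bonds change together or one after the other? Along the path C3-S5 changes before C2-O4. For each bond on its own, C3-S5 reaches half of its change at 43% of the stretch of the path in which the bonds change, and C2-O4 reaches half of its change at 65% of that stretch. Along the path the bonds change in one stage.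

C2-O4 and C3-S5 are the bonds to read once more. 99% into the stretch of the path in which the bonds change, the electronic energy at B3LYP-D3(BJ)/def2-SVP in the gas phase stands at 3.6 kcal/mol below the minimum at the reactant end of the path; C2-O4 is 1.49 Å long (bond order 0.87), C3-S5 is 2.85 Å long (0.04). At 99% of that stretch the path is not yet at its end: the energy there lies 8.0 kcal/mol above the minimum at the product end of the path. The step has a reaction energy in electronic energy between the minima at the two ends of the path at B3LYP-D3(BJ)/def2-SVP in the gas phase that comes to -11.6 kcal/mol. The def2-SVP basis is too small for the bonds of oxidised sulfur. On the same geometries the more reliable ωB97M-V/def2-TZVP gives this step a reaction energy of -1.4 kcal/mol. In solution an allylic sulfoxide is as a rule more stable than its sulfenate, so that rearrangement usually runs slightly uphill.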